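Can you walk me through what happens when this azide meets this alkyne?

Gladly. We start at the reactant end of the path, with the azide `C=C[N:9]=[N+:6]=[N-:1]` and the alkyne `CC(C)C[C:5]#[CH:8]`, each still intact as drawn. In the azide, N9 carries the vinyl group and is joined to N6, and N6 is joined to the terminal N1; N6 bears the formal positive charge and N1 the formal negative charge. In the alkyne, C5 carries the isobutyl group, C8 carries the terminal hydrogen, and a triple bond joins the two carbons.

The whole change as drawn is `C=C[N:9]=[N+:6]=[N-:1].CC(C)C[C:5]#[CH:8]>>C=C[n:9]1[n:6][n:1][c:5](CC(C)C)[cH:8]1`. As drawn, from left to right, this step is a 1,3-dipolar cycloaddition of an azide to an alkyne. Two bonds form, N9-C8 and N1-C5. N9 pairs with the terminal carbon C8 and N1 pairs with C5, so a ring closes through N6, which takes on no new partner. The product, `C=C[n:9]1[cH:8][c:5](CC(C)C)[n:1][n:6]1`, holds a five-membered ring of three nitrogens and two carbons. The vinyl group stays on N9, the isobutyl group stays on C5, and C8 keeps its hydrogen.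

The rest of the answer comes from following the energy and these two bonds along the path, and for that we need two conventions. Here the level is B3LYP-D3(BJ)/def2-SVP in the gas phase, energies are told in electronic energy and a barrier is measured from the complex of the two partners, save where something else is named. Charges are IAO charges and bond orders are Wiberg bond orders in the IAO basis.

How far apart are N9 and C8, and N1 and C5, on the climb? Once 24% of the stretch of the path in which the bonds change lies behind, the electronic energy at B3LYP-D3(BJ)/def2-SVP in the gas phase has come to 19.3 kcal/mol above the complex of the two partners; N9-C8 measures 2.28 Å (bond order 0.19), N1-C5 measures 2.26 Å (0.21).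

Where does the transition state lie? The transition state lies at 32% of the stretch of the path in which the bonds change.

How high is that transition state? The calculation finds a barrier that comes to 19.9 kcal/mol above the complex of the two partners, in electronic energy at B3LYP-D3(BJ)/def2-SVP in the gas phase. Beside it stands a barrier that comes to 24.7 kcal/mol above the complex of the two partners, in electronic energy at ωB97M-V/def2-TZVP//B3LYP-D3(BJ)/def2-SVP in the gas phase.

How far have the two forming bonds come at the transition state? Early or late is judged here by the bond orders: on average the two forming bonds have come 23% of their way at the transition state (early under 40%, late over 60%), which makes it early; the place on the way, in per cent of the stretch, is a second measure. The path has a single stage.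

What do the same two bonds, N9-C8 and N1-C5, look like further along the path? Once 76% of the stretch of the path in which the bonds change lies behind, the electronic energy at B3LYP-D3(BJ)/def2-SVP in the gas phase has come to 13.8 kcal/mol below the complex of the two partners; N9-C8 measures 1.76 Å (bond order 0.87), N1-C5 measures 1.58 Å (1.00).

From the point at 76% of that stretch the energy has 52.0 kcal/mol yet to fall to the minimum at the product end of the path. For the step as drawn, the calculation gives a reaction energy that comes to -65.8 kcal/mol between the minima at the two ends of the path, in electronic energy at B3LYP-D3(BJ)/def2-SVP in the gas phase.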